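`C[C:2](=[O:10])[C:7](C1CCC1)=[C:8]=[O:5].C[CH:4]=[O:1]>>C[C:2]1=[C:7](C2CCC2)[C:8](=[O:5])[O:1][C@H:4](C)[O:10]1`

`C[C:2](=[O:10])[C:7](C1OCCO1)=[C:8]=[O:5].C[CH:4]=[O:1]>>C[C:2]1=[C:7](C2OCCO2)[C:8](=[O:5])[O:1][C@@H:4](C)[O:10]1`

The pair shown is made of two reactions of a single class: each time, from left to right as drawn, a [4+2] cycloaddition of an alpha-oxoketene with a carbonyl compound to a 1,3-dioxin-4-one.

The aldehyde partner and the atoms that build the new ring are common to the two reactions. In the cyclobutyl member and in the 1,3-dioxolan-2-yl member alike, the left-hand side holds two separate molecules: acetaldehyde, with its carbonyl carbon C4 and oxygen O1, and an alpha-oxoketene, in which the acetyl carbonyl carbon C2, bearing O10, is attached to C7 of the ketene chain C7, C8, O5. The right-hand side holds one molecule, a six-membered ring with two oxygens in it. Two bonds are new there: O10-C4 and C8-O1. Going round, the ring runs C2, O10, C4, O1, C8, C7. O10-C2, C7-C8 and C4-O1 are double on the left-hand side, and each drops to a single bond; C2-C7 rises to a double bond. The one group changed between the members stands on C7 on both sides: a cyclobutyl ring in the cyclobutyl member, and in the 1,3-dioxolan-2-yl member a 1,3-dioxolan-2-yl ring, bound through the carbon between its two oxygens. C7 is itself an atom whose bonds change, and it is next to C8, one end of the new C8-O1 bond; the new O10-C4 bond lies further off.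

Gas phase and electronic energy are common to the four reaction energies; reactants and products keep the structures optimised at B3LYP-D3(BJ)/def2-SVP, at whichever level their energy is computed; which member has the lower, that is the more negative, reaction energy is said only for differences above 1.0 kcal/mol; a reaction energy is, for both members, the difference between the separate, relaxed molecules of the two sides, left-hand side subtracted from right-hand side.

At B3LYP-D3(BJ)/def2-SVP, -34.1 kcal/mol is computed as the reaction energy of the cyclobutyl member, -34.6 kcal/mol as that of the 1,3-dioxolan-2-yl member, 0.5 kcal/mol from each other: no lower member is named.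

The cyclobutyl member has a reaction energy of -26.1 kcal/mol at B3LYP-D3(BJ)/def2-TZVP, the 1,3-dioxolan-2-yl member one of -27.2 kcal/mol, so that the 1,3-dioxolan-2-yl member lies 1.1 kcal/mol lower.

On paper, the 1,3-dioxolan-2-yl member's reaction forwards and the cyclobutyl member's backwards add up to an exchange, whose energy is the 1,3-dioxolan-2-yl member's reaction energy less the cyclobutyl member's.

Putting B3LYP-D3(BJ)/def2-TZVP in place of B3LYP-D3(BJ)/def2-SVP shifts the cyclobutyl member's reaction energy by +8.0 kcal/mol and the 1,3-dioxolan-2-yl member's by +7.4 kcal/mol; the difference reads -0.5 kcal/mol at B3LYP-D3(BJ)/def2-SVP and -1.1 kcal/mol at B3LYP-D3(BJ)/def2-TZVP and so changes by 0.6 kcal/mol.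

From 468 reactions of this class 824 pairs were formed and counted: 0.5 kcal/mol is the median size of a difference's change, 7.5 kcal/mol that of a reaction energy's shift; in eight pairs out of ten the change is 1.0 kcal/mol or less; of 551 pairs with a lower member at B3LYP-D3(BJ)/def2-SVP, that member is still the lower at B3LYP-D3(BJ)/def2-TZVP in 502, the other one in none, and the call is too close in 49; the pairs counted for the class include this pair.

For one more pair from the class, the difference at B3LYP-D3(BJ)/def2-TZVP can be put equal to the one at B3LYP-D3(BJ)/def2-SVP, a rule that is off by 1.0 kcal/mol or less eight times out of ten; the lower member stays the lower in 502 of 551 pairs that can be ranked; one reaction energy alone shifts by 7.5 kcal/mol in the median, at least double the 0.5 kcal/mol of a difference; the 1.0 kcal/mol reflects how the differences scatter, not how accurate either level is.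

In this pair the difference changes by 0.6 kcal/mol, within the rule's 1.0 kcal/mol; no ranking can be given at B3LYP-D3(BJ)/def2-SVP; at B3LYP-D3(BJ)/def2-TZVP the 1,3-dioxolan-2-yl member is the lower.

How often such an estimate holds was counted on some computed cases of the class; for further cases it may hold less often.

With the geometries unchanged, a better level, ωB97M-V/def2-TZVP, gives reaction energies of -33.3 kcal/mol for the cyclobutyl member and -33.3 kcal/mol for the 1,3-dioxolan-2-yl member. By those values the two reaction energies are too close to rank.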